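Begin at the reactant end of the path, before any bond has started to change. The step, with its reacting atoms labelled, is `CC(=O)N(C)c1cccc[c:1]1[N+:6]#[C-:8]>>CC(=O)N(C)c1cccc[c:1]1[C:8]#[N:6]`. The step drawn here, read from left to right, is a rearrangement of an isocyanide to a nitrile.

What do you have in front of you on the left? A benzene ring with two substituents on neighbouring carbons. Take the ring carbon C1 as your starting point. C1 carries no hydrogen, and its substituent is an isocyano group attached through nitrogen: C1 is bonded to N6, and N6 is joined to the terminal carbon C8 by a triple bond. Now look at the formal charges. N6 carries a positive formal charge and C8 a negative one, and the molecule as a whole is neutral. N6 has two neighbours, C1 and C8, while C8 has N6 as its one neighbour.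

What stands next to C1? On one side you find a ring carbon with a hydrogen. On the other side you find a ring carbon bearing an amide nitrogen, and that nitrogen carries a methyl group and an acetyl group. The remaining three ring carbons each carry a hydrogen.

Now go to the right-hand end. What has become of these atoms? C1 is bonded to C8, and C8 is joined to N6 by a triple bond, which makes the substituent on C1 a cyano group attached through carbon. N6 is now the terminal atom, with C8 as its one neighbour, and the formal charges are gone.

Which bonds change? Compare the two ends and you can read it off: one bond forms and one breaks. The C1-C8 bond forms. The C1-N6 bond breaks. Both belong to the same step, and the two structures are isomers. The ring carbon next to C1 bears the amide nitrogen at both ends, with its methyl group and its acetyl group as drawn. What C1 holds through N6 at the reactant end, it holds through C8 at the product end.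

A bond's progress is the share made of its change in Wiberg bond order from end to end of the path; the energies, electronic, in the gas phase, at B3LYP-D3(BJ)/def2-SVP, count from the minimum at the reactant end of the path. The step has a barrier of 41.1 kcal/mol and a reaction energy of -19.1 kcal/mol. The saddle point has C1-C8 at 1.63 Å (bond order 0.69) and C1-N6 at 1.78 Å (bond order 0.45). On the mean the two forming and breaking bonds have come 61% of their way at the saddle point; the 195 steps of its class computed alike show a median of 61%, eight of ten between 53% and 62%: this step lies at that median. Three classes computed alike, in the order of their median reaction energies, each with that median and with the median of how far the bonds have come at its saddle points: a 1,3-dipolar cycloaddition of a nitrile ylide to an alkyne, 46 steps: -91.5 kcal/mol, 16%; this step's class, 195 steps: -19.3 kcal/mol, 61%; a 1,5-shift of an acyl group between the two oxygens of an enol ester of a 1,3-dicarbonyl compound, 73 steps: +0.3 kcal/mol, 50%. Within 8 points of the median of this step's class: there lie eight of ten or more of its steps, and so much a next step of the class has to allow for.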